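`CO[CH2:1][NH:2][NH:3][C:9](N)=O`

The bonds that change lie in a ring of five atoms: C1, N2, N3, C9 and H1. In the reactant `CO[CH2:1][NH:2][NH:3][C:9](N)=O` four of the five ring contacts are drawn bonds. H1 sits on C1, C1 is bonded to N2, N2 to N3, and N3 to the carbonyl carbon C9. The fifth contact, between C9 and H1, closes the ring and is open at the start. C1 also carries a methoxy group, and C9 carries an amino group and the carbonyl oxygen.

The products are `[H]/[N:3]=[NH+:2]\[CH-:1]OC` and `N[CH:9]=O`. Reading one side against the other gives the list of changes. C9-H1 forms. C1-H1 breaks. N3-C9 breaks. The hydrogen thus passes across the ring from one carbon to the other, and C9 leaves N3 with its amino group and its oxygen as a separate molecule. The fragment that remains is drawn with a negative formal charge on C1, a positive one on N2 and a double bond between N2 and N3.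

Three questions are open. Where on the path does the transition state lie? How far have the three bonds come there, relative to one another? How high is the barrier?

Two conventions are needed for the walk along the path. For the bonds, by bond order is meant the Wiberg bond order in the IAO basis, by charge the IAO charge. For the energies, what follows is electronic energy at B3LYP-D3(BJ)/def2-SVP in the gas phase wherever nothing else is named, with each barrier counted from the minimum at the reactant end of the path.

The place to look at on the reactant side of the path is the gap between C9 and H1, together with the two bonds that are to be given up. The calculation finds that at 24% of the stretch of the path in which the bonds change the electronic energy at B3LYP-D3(BJ)/def2-SVP in the gas phase is 35.7 kcal/mol above the minimum at the reactant end of the path, with C9-H1 at 2.04 Å (bond order 0.04), C1-H1 at 1.12 Å (0.89), N3-C9 at 1.79 Å (0.79).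

Next to look at is the hydrogen between its two carbons, and the distance from N3 to the departing carbonyl carbon. The highest point of the path is where these are read. As to its place, the transition state lies at 59% of the stretch of the path in which the bonds change. In the calculation, at 59% of the stretch of the path in which the bonds change the electronic energy at B3LYP-D3(BJ)/def2-SVP in the gas phase is 70.6 kcal/mol above the minimum at the reactant end of the path, with C9-H1 at 1.31 Å (bond order 0.55), C1-H1 at 1.52 Å (0.35), N3-C9 at 2.05 Å (0.39).

How is this position to be classed? Judged by how far the bond changes have come, the transition state is late.

Does the cleavage at N3 stand apart from the transfer of the hydrogen at this point? The calculation finds that N3-C9 and C9-H1 are about equally far along at the transition state. Likewise, at the transition state, N3-C9 and C1-H1 are about equally far along. As to the form of the whole path, the path runs in one stage.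

There remains the height of the climb. For the path itself the calculation gives a 70.6 kcal/mol barrier in electronic energy above the minimum at the reactant end of the path at B3LYP-D3(BJ)/def2-SVP in the gas phase. On the same geometries the calculation gives a 76.8 kcal/mol barrier in electronic energy above the minimum at the reactant end of the path at ωB97M-V/def2-TZVP//B3LYP-D3(BJ)/def2-SVP in the gas phase.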